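`COC(=O)[C:3](C#N)=[N+:7]=[N-:8].C[C:2]#[CH:9]`

Two groups sit on the diazo carbon C3 in the reaction as drawn, `COC(=O)[C:3](C#N)=[N+:7]=[N-:8].C[C:2]#[CH:9]>>COC(=O)[C@@:3]1(C#N)[N:7]=[N:8][CH:9]=[C:2]1C`: a methyl ester group and a cyano group. C3 has no hydrogen, so once it takes on a new carbon neighbour it is a quaternary centre. Next to C3 stands N7, drawn with the formal plus charge, and the chain ends at N8, drawn with the formal minus charge. These three atoms are the part of `COC(=O)[C:3](C#N)=[N+:7]=[N-:8]` that reacts, and the ester and the cyano group stay attached to C3 all the way into the product.

The partner is propyne, `[CH:9]#[C:2]C`. C2 carries the methyl group, and C9, at the other end of the triple bond, carries the lone alkyne hydrogen. The two ends of that triple bond differ, so the drawing has to tell us which goes where: C2 joins C3, and C9 joins N8. The methyl group therefore ends up on the ring carbon next to the one bearing the ester and the cyano group, while C9 keeps its hydrogen and sits next to nitrogen.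

The product is `COC(=O)[C@@:3]1(C#N)[N:7]=[N:8][CH:9]=[C:2]1C`, a five-membered ring that runs C3, N7, N8, C9, C2 and back to C3. The ring has two double bonds, N7-N8 and C2-C9, and C3 is drawn as a stereocentre. Both nitrogen atoms stay in the ring, and nothing is lost from either partner. The two new bonds, C3-C2 and N8-C9, belong to the same step.

In the transition state the ester carbonyl group is s-trans to the reacting C3-N7 double bond, and the reacting atoms form a ring of five atoms. How high is that step?

No structure was relaxed in a solvent: each number there rests on single points at the gas-phase geometries and is set against the gas phase; energies are electronic, at B3LYP-D3(BJ)/def2-SVP, the barrier counted from the complex of the two partners; 0.5 kcal/mol or less counts as about the same. The calculation finds a barrier of 23.2 kcal/mol in the gas phase. For acetonitrile, the conductor-like model raises the barrier by 1.2 kcal/mol; SMD raises it by 1.0 kcal/mol. For toluene, the conductor-like model raises the barrier by 0.7 kcal/mol; SMD raises it by 0.4 kcal/mol: the second counts as about the same as in the gas phase. In the conductor-like model the barrier comes out about the same in acetonitrile and in toluene: 0.5 kcal/mol apart. Charges are IAO charges. The labelled atoms are C3, N7 and N8 of the diazo unit and C2 and C9 of the triple bond: C3-C2 and N8-C9 form, C3-N7 drops to a single bond, and C2-C9 drops to a double bond. Signs aside, the labelled atoms bear 0.27 e less charge at the transition state than at the reactant end of the path. In every 100 steps computed alike whose labelled atoms bear over 0.10 e less charge, signs aside, at the transition state, acetonitrile in the conductor-like model lowers the barrier in 31, raises it in 33 and leaves it about the same in 36: this step belongs to the 33 with the higher barrier; in SMD acetonitrile raises this step's barrier.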